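Which bonds change when this isopropyl compound with its carbon-sulfur-oxygen chain meets the chlorinated styrene, and how high is the barrier for that step?

Start with the groups on the reacting atoms. In `CC(C)/[CH:5]=[S+:1]/[O-:6]`, C5 carries an isopropyl group and one hydrogen, and a double bond joins it to S1. S1 bears a formal plus charge, and a single bond joins it to O6, which bears a formal minus charge. That makes a chain of three atoms, C5, S1 and O6, with the two formal charges on its sulfur and its oxygen. In `Clc1cccc([CH:3]=[CH2:9])c1`, the double bond runs between C3 and C9. C3 carries the aryl ring and one hydrogen, and the chlorine stands meta to that carbon on the ring. C9 is a methylene end with two hydrogens.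

Now look at the two ends of the chain. One end is C5 and the other is O6, and the alkene offers C3 and C9. The product as drawn shows the pairing: `CC(C)[C@@H:5]1[S:1][O:6][CH2:9][C@H:3]1c1cccc(Cl)c1`. Here C5 is bonded to C3, and O6 is bonded to C9. The isopropyl-bearing carbon and the aryl-bearing carbon are now neighbours, and the oxygen is attached to the methylene carbon. Reading round the product gives a five-membered ring of C5, S1, O6, C9 and C3, and neither S1 nor O6 carries a formal charge as drawn. Two bonds form, C5-C3 and O6-C9. C5-S1 drops to a single bond, and C3-C9 drops to a single bond. S1-O6 is drawn single on both sides. C5 and C3 are both stereocentres in the drawn product. At the transition state the reacting atoms form a ring of five atoms, and its shape is exo.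

Each number in a solvent rests on single points at the gas-phase geometries, in electronic energy at B3LYP-D3(BJ)/def2-SVP, and is set against the gas phase; the barrier is counted from the complex of the two partners; up to 0.5 kcal/mol counts as about the same.

For this step the calculation finds a barrier of 18.8 kcal/mol in the gas phase.

The isopropyl group on C5 and the aryl ring on C3 stay attached to those carbons in the product as drawn.

For acetonitrile, the conductor-like model raises the barrier by 1.0 kcal/mol; SMD lowers it by 0.1 kcal/mol: the second counts as about the same as in the gas phase.

For toluene, the conductor-like model raises the barrier by 0.5 kcal/mol; SMD lowers it by 0.3 kcal/mol: both count as about the same as in the gas phase.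

Acetonitrile and toluene leave the barrier about where the other does, 0.5 kcal/mol apart, both in the conductor-like model.

Charges are IAO charges.

The labelled atoms are the carbon C5, the sulfur S1, the oxygen O6 and the alkene carbons C3 and C9; at them C5-C3 and O6-C9 form, and C5-S1 and C3-C9 drop to single bonds.

Signs aside, the labelled atoms bear 0.54 e less charge at the transition state than at the reactant end of the path.

Of every 100 steps computed alike whose labelled atoms bear over 0.10 e less charge, signs aside, at the transition state, acetonitrile in the conductor-like model lowers the barrier in 31, leaves it about the same in 35 and raises it in 34: this step is one of the 34 with the higher barrier; in SMD acetonitrile leaves this step's barrier about the same.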